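Let us start at the board with what is drawn: `C[C:6](=O)[O:9]/[C:4](C)=[N:2]/c1ccc(Cl)cc1>>C[C:6](=O)[N:2](c1ccc(Cl)cc1)[C:4](C)=[O:9]`. On the left, N2 carries the chlorophenyl ring and a double bond to C4. C4 carries a methyl group and O9, and O9 carries the acetyl group through C6. On the right, N2 carries the ring, C6 and C4, and O9 stays on C4 as a carbonyl oxygen. As drawn, from left to right, this step is a Mumm rearrangement. As drawn, N2-C6 forms and O9-C6 breaks, while C4-O9 rises to a double bond and C4-N2 drops to a single bond.

What should a forecaster make of this from the structures alone? The forecaster pictured one concerted motion through a cyclic arrangement of N2, C4, O9 and C6. The lone pair on N2 was thought to be the nucleophile. The forecaster reasoned that the chlorophenyl ring would pull density out of that lone pair. The acetyl carbon should be a good acceptor, and O9 should gain stabilisation by becoming part of a carbonyl. The forecaster judged a poor angle of attack to be the main cost of the barrier. For the energy of the whole step, the forecaster reasoned from bond types. Two amide-type carbonyls should replace an imine and an ester, and that net gain should make the step clearly downhill.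

Now we turn to the calculation. For our bookkeeping, the level is ωB97M-V/def2-TZVP//B3LYP-D3(BJ)/def2-SVP in the gas phase and the energies are given in electronic energy, unless something else is named; a barrier is counted from the reactant at its lowest located minimum. The calculation finds a 20.5 kcal/mol barrier in electronic energy above the reactant at its lowest located minimum at ωB97M-V/def2-TZVP//B3LYP-D3(BJ)/def2-SVP in the gas phase for this step. The blind forecast of 32.0 kcal/mol for the barrier in electronic energy above the reactant at its lowest located minimum at ωB97M-V/def2-TZVP//B3LYP-D3(BJ)/def2-SVP in the gas phase lies 11.5 kcal/mol over the calculated value.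

That bare electronic figure is where we begin our walk through the kinds of energy. Zero-point energy is the next kind on the board, and with it we write a 19.9 kcal/mol barrier in electronic energy with zero-point energy above the reactant at its lowest located minimum at ωB97M-V/def2-TZVP//B3LYP-D3(BJ)/def2-SVP in the gas phase. Enthalpy comes next, and here we have a 19.5 kcal/mol barrier in enthalpy above the reactant at its lowest located minimum at ωB97M-V/def2-TZVP//B3LYP-D3(BJ)/def2-SVP in the gas phase. Harmonic free energy gives us a 21.1 kcal/mol barrier in free energy (harmonic, 1 atm) above the reactant at its lowest located minimum at ωB97M-V/def2-TZVP//B3LYP-D3(BJ)/def2-SVP in the gas phase. Treating the low modes after Grimme, we arrive at a 20.5 kcal/mol barrier in free energy (low modes after Grimme, 1 atm) above the reactant at its lowest located minimum at ωB97M-V/def2-TZVP//B3LYP-D3(BJ)/def2-SVP in the gas phase. The standard state of a free energy is the reference concentration at which every species is counted, and for dissolved species it is a fixed molarity rather than a fixed gas pressure. Taking the molar state with harmonic modes, we write a 21.1 kcal/mol barrier in free energy (harmonic, 1 M) above the reactant at its lowest located minimum at ωB97M-V/def2-TZVP//B3LYP-D3(BJ)/def2-SVP in the gas phase. The same state with the low modes after Grimme leaves us a 20.5 kcal/mol barrier in free energy (low modes after Grimme, 1 M) above the reactant at its lowest located minimum at ωB97M-V/def2-TZVP//B3LYP-D3(BJ)/def2-SVP in the gas phase.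

Where does the step lead? The path ends with a reaction energy in electronic energy between the minima at the two ends of the path at ωB97M-V/def2-TZVP//B3LYP-D3(BJ)/def2-SVP in the gas phase that comes to -13.9 kcal/mol. The calculation also holds a reaction energy in electronic energy between the minima at the two ends of the path at B3LYP-D3(BJ)/def2-SVP in the gas phase that comes to -15.2 kcal/mol. We then record a reaction energy in electronic energy between the separate, relaxed molecules of the two sides at ωB97M-V/def2-TZVP//B3LYP-D3(BJ)/def2-SVP in the gas phase that comes to -11.7 kcal/mol. The blind forecast of -13.0 kcal/mol for the reaction energy in electronic energy between the separate, relaxed molecules of the two sides at ωB97M-V/def2-TZVP//B3LYP-D3(BJ)/def2-SVP in the gas phase lies 1.3 kcal/mol under the calculated value and counts as a hit.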